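Let us put the two reactants on the board and read them as drawn. The amino member is `C=[CH:1][CH2:6]/[C:5](N)=[N:2]/C` and the hydrogen member is `C=[CH:1][CH2:6]/[CH:5]=[N:2]/C`. Both have a vinyl group whose inner carbon, C1, is bonded to the methylene carbon C6. C6 is bonded to C5, and C5 is double-bonded to N2, which bears a methyl group. The one change sits on C5: an amino group in one member, a hydrogen in the other. C5 itself is in neither the forming nor the breaking bond. It stands between C6 and N2, the two atoms that exchange the vinyl carbon.

What has to happen is the same in both, written out for the amino member as `C=[CH:1][CH2:6]/[C:5](N)=[N:2]/C>>C=[CH:1][N:2](C)[C:5](N)=[CH2:6]`. C1-N2 forms and C6-C1 breaks. C6-C5 rises to a double bond, and C5-N2 drops to a single bond. The reacting atoms at the transition state form a ring of four atoms.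

What would one say from the structures alone? The forecaster pictured the unit of C6, C5 and N2 as a delocalised three-atom array at the saddle point. It reasoned that a hydrogen on the middle atom would give this array no extra help. The forecaster argued that the lone pair of the amino group would conjugate with the array and stabilise it, and that it would put electron density on C6 and N2 and ease bond-making at N2. The forecaster thought the reactant would be stabilised by the amino group too, but it judged that this help would be smaller than the help at the transition state. The amino member was therefore expected to have the lower barrier, by a clear margin.

Before any energy goes on the board, our convention: barriers are counted from the reactant as the data set optimised it on its own; unless something else is named they are given in electronic energy, in the gas phase, at B3LYP-D3/TZVP. The energies are the RGD1 data set's own, at B3LYP-D3/TZVP; the set assigned each saddle point to its reaction with a trained classifier and reports no path followed from any of them at a DFT level; bond orders and charges are ours, at B3LYP-D3(BJ)/def2-SVP on the data set's geometries. On which member sits where: the blind forecast that the amino member would have the lower barrier holds: the barrier in electronic energy at B3LYP-D3/TZVP in the gas phase (above the reactant as the data set optimised it on its own) for the hydrogen member, 71.9 kcal/mol, is higher than that for the amino member, 67.1 kcal/mol. As for the size of the difference, the blind forecast of 6.0 kcal/mol for the gap by which the amino member would lie below the other, both barriers taken in electronic energy at B3LYP-D3/TZVP in the gas phase (above the reactant as the data set optimised it on its own), came out 1.2 kcal/mol too large, which counts as a hit. Written as a single difference, the barrier in electronic energy at B3LYP-D3/TZVP in the gas phase (above the reactant as the data set optimised it on its own) of the amino member lies 4.8 kcal/mol below that of the hydrogen member.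

Now we look at the two saddle points. A word on terms: by bond order is meant the Wiberg bond order in the IAO basis, by charge the IAO charge, at B3LYP-D3(BJ)/def2-SVP on the data set's geometries. The vinyl carbon sits between two partners, and we ask about its two bonds in each member. At the transition state of the amino member, C1-N2 is further along than C6-C1. At the transition state of the hydrogen member, C1-N2 is further along than C6-C1. On position, the transition state is central in both members. Setting the geometries side by side, the two members are about the same in the C1-N2 distance, the C6-C1 distance and the charge on C1, all at the transition state.

Next come the two neighbours of C5. For the nitrogen, the charge on N2 at the transition state of the hydrogen member, -0.05 e, is more positive than that at the transition state of the amino member, -0.13 e. For the methylene carbon, the charge on C6 at the transition state of the hydrogen member, -0.35 e, is more positive than that at the transition state of the amino member, -0.41 e.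

We also set the product sides against each other: the reaction energy in electronic energy at B3LYP-D3/TZVP in the gas phase (between the molecules of the two sides, each as the data set optimised it on its own) for the amino member, 9.2 kcal/mol, is higher than that for the hydrogen member, 0.6 kcal/mol.

And the charge on C6, how does it go with the barrier in this pair? In this pair the lower barrier in electronic energy at B3LYP-D3/TZVP in the gas phase goes with the more negative charge on C6 at the transition state.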